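`C[O:7][C:1]COC(F)(F)F.C[SiH3:6]`

Three bonds need attention, C1-Si6, C1-H6 and Si6-H6, and all three stand in this drawing: `C[O:7][C:1]COC(F)(F)F.C[SiH3:6]>>C[O:7][C@H:1](COC(F)(F)F)[SiH2:6]C`. As drawn, from left to right, this step is an insertion of a singlet carbene into the Si-H bond of a hydrosilane.

The left side holds two separate molecules. The carbene `C[O:7][C:1]COC(F)(F)F` has its reacting centre at C1, a carbon drawn with two bonds and no hydrogen. One of those two bonds goes to O7, the oxygen of a methoxy group. The other goes to a methylene carbon, and that arm runs on through an ether oxygen to a trifluoromethyl group. The partner `C[SiH3:6]` is methylsilane, a neutral molecule whose silicon, Si6, carries a methyl group and three hydrogens. H6 is one of those three hydrogens.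

The right side holds one molecule, `C[O:7][C@H:1](COC(F)(F)F)[SiH2:6]C`. Two bonds are new there: C1-Si6 joins the carbene carbon to the silicon, and C1-H6 places a hydrogen on that same carbon. One bond is gone: Si6-H6 breaks, and the silicon of the product is drawn with two hydrogens. Both ends of the broken bond finish on C1, so the hydrogen and the silyl group sit on one carbon. C1 is now drawn with four bonds to four different groups, and the drawing marks it as a stereocentre with a defined handedness.

A reaction energy here is the product side's energy less the reactant side's, taken between the separate, relaxed molecules of the two sides; throughout this class two molecules become one; everything here is at B3LYP-D3(BJ)/def2-SVP in the gas phase, the geometries and harmonic frequencies too; free energies are for ideal gases at 298.15 K, each species at 1 atm. This step's reaction energy: -75.0 kcal/mol in electronic energy, -59.6 kcal/mol in free energy; the correction is +15.4 kcal/mol. +10.8 kcal/mol is the entropy term by itself: two freely moving molecules have become one, which trades translation and rotation for vibration; the rest of the correction, +4.6 kcal/mol, is zero-point energy and thermal enthalpy. Taking every class together, over 22,021 computed steps in which two molecules become one, none larger than 28 non-hydrogen atoms, the median correction is +18.1 kcal/mol, four in five from +16.1 kcal/mol to +19.7 kcal/mol; a step of an unknown class can go by this: add 18.1 kcal/mol to its electronic reaction energy, give or take 2.0 kcal/mol. The margin is too narrow for some kinds of joining, though, whose correction is only about 15 kcal/mol. For the 39 steps counted in this class alone the correction has a median of +16.8 kcal/mol and spans +15.1 kcal/mol to +18.3 kcal/mol in four cases of five; this step lies inside that range. Knowing the class sharpens the estimate: add 16.8 kcal/mol to the electronic reaction energy of a further step to reach the one in free energy, margin 1.7 kcal/mol, as far as that range reaches from the median; what the margin covers is the correction's spread, not the error of a reaction energy. This step by the coarser rule: -56.9 kcal/mol, against -59.6 kcal/mol from the calculation, a gap of 2.7 kcal/mol, outside that rule's margin of 2.0 kcal/mol. The class's rule on this step: -75.0 kcal/mol plus 16.8 kcal/mol gives -58.2 kcal/mol, 1.4 kcal/mol from the computed -59.6 kcal/mol, inside the class's margin of 1.7 kcal/mol; of the two the class's rule lands nearer.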